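What happens to the bonds in the step `C/[N:5]=[C:1](\c1ccco1)[O:4][c:6]1ccccc1>>C[N:5]([C:1](c1ccco1)=[O:4])[c:6]1ccccc1`, and where does the barrier of this step stand in its class?

The step drawn here, read from left to right, is a Chapman rearrangement.

The reactant is a phenyl imidate. C1 carries a furan ring through the ring carbon next to the furan oxygen, and it is also bonded to O4 by a single bond and to N5 by a double bond. N5 bears a methyl group. O4 links C1 to C6, the carbon of the phenyl group that has two ring carbons as neighbours and no hydrogen. C6, O4, C1 and N5 form an open chain of four atoms, and O4 and N5 are both neighbours of C1.

The product is an amide. O4 is a carbonyl oxygen here, with C1 as its one neighbour. N5 has three single bonds, to the methyl carbon, to C1 and to C6.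

At C6, one bond breaks and one forms: C6-O4 breaks and C6-N5 forms. The phenyl carbon C6 passes from O4 to N5. At C1, O4-C1 rises to a double bond and C1-N5 drops to a single bond.

The geometries are those optimised in the gas phase, and a solvent model enters by single-point energies on them; all barriers rest on electronic energies from B3LYP-D3(BJ)/def2-SVP; the zero of every barrier is the reactant at its lowest located minimum. The barrier of this step is 40.2 kcal/mol in the gas phase, 39.3 kcal/mol in a conductor-like polarizable continuum model of toluene; that makes a shift of -0.9 kcal/mol. Taking the 151 counted steps of the class together, a median shift of -1.1 kcal/mol is found, and a span of -1.9 kcal/mol to -0.6 kcal/mol for eight of ten; this step belongs to those counted and lies within that span. When a further step of the class is taken up, the barrier in the conductor-like model of toluene is estimated as the one in the gas phase less 1.1 kcal/mol; that estimate has a margin of 0.8 kcal/mol, the farthest that the span runs from its median; the margin is on the shift alone, not on how true the continuum model is; more than half of the median shift is margin here (0.8 kcal/mol of 1.1 kcal/mol): the direction carries to a further step, the size much less so. Carried out on this step, the rule gives 40.2 kcal/mol less 1.1 kcal/mol, that is 39.1 kcal/mol, beside 39.3 kcal/mol computed in the conductor-like model of toluene, and that leaves 0.2 kcal/mol, inside the margin; with nothing taken off the gap would be 0.9 kcal/mol.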